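Where on its path does the saddle point of this step lie, `Fc1ccccc1[C:3]1=[CH:9][CH2:4][CH2:7]1>>Fc1ccccc1[C:3]([CH:9]=[CH2:4])=[CH2:7]`, and how does that stand among steps of its kind?

Start with the bonds that have to change. C4-C7 breaks. C4-C9 rises to a double bond. C3-C7 rises to a double bond. C9-C3 drops to a single bond. Nothing new is joined here: C4-C9, C3-C7 and C9-C3 are all present in the reactant, and each of them changes its order alone. The one connection that disappears is C4-C7.

Now let us read those changes off the two structures, taking the atoms in turn. The reactant is `Fc1ccccc1[C:3]1=[CH:9][CH2:4][CH2:7]1`. Its four-membered ring is made of carbons only. Walk around it: C3 carries the double bond to C9, C9 is joined to C4, C4 is joined to C7, and C7 closes the ring back onto C3. The product is `Fc1ccccc1[C:3]([CH:9]=[CH2:4])=[CH2:7]`. It is an open chain of the same four carbons, a diene, and the ring of four is gone. C7 is now a methylene end on C3, and C4 is a methylene end on C9. One molecule goes in, one molecule comes out, and the two are isomers. Neither structure carries a formal charge.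

As drawn, from left to right, this step is an electrocyclic ring opening of a cyclobutene.

Next, look at what the reacting atoms bear. C4 and C7 are both methylene carbons in the reactant, each with two hydrogens, and these are the two ends of the breaking bond. C9 bears one hydrogen. C3 bears the aryl group, a phenyl ring with a fluorine on the ring carbon next to the point of attachment. That group stays on C3 on both sides of the arrow. It therefore sits on the neighbour of C7, on one side of the breaking bond, while the neighbour of C4 on the other side is C9, with its single hydrogen. The fluorine sits on none of the four reacting atoms, and no bond of the phenyl ring stands among the bonds that change.

A bond's progress is the share made of its change in Wiberg bond order from end to end of the path; the energies, electronic, in the gas phase, at B3LYP-D3(BJ)/def2-SVP, count from the minimum at the reactant end of the path. This step's barrier is 36.0 kcal/mol and its reaction energy -3.8 kcal/mol. The saddle point has C4-C7 at 2.15 Å (bond order 0.61). The 210 steps of its class, computed alike, have a median of 45% for how far the breaking bond has come at the saddle point, and eight of ten lie between 41% and 49%; here it is 42%: this step lies at the lower edge of that span, within a point of its end. These steps split at their median reaction energy, -9.5 kcal/mol: the more downhill half has its saddle points at a median of 46%, the other half at 43%: 3 points apart, the more downhill half the further along, but step by step no tie bears it out (a correlation of +0.08 between reaction energy and progress): in this class the two halves do not part clearly; this step is of the less downhill half. Three classes, computed alike and ordered by their median reaction energies, each with that median and, behind it, the median of how far the bonds have come at its saddle points: a 1,3-dipolar cycloaddition of a nitrile sulfide to an alkyne, 205 steps: -75.4 kcal/mol, 18%; a six-electron ring closure of a dienylketene to a cyclohexa-2,4-dienone, 94 steps: -28.2 kcal/mol, 28%; this step's class, 210 steps: -9.5 kcal/mol, 45%. In this step's class the bonds have come within 4 points of the class's median in eight of ten or more of the steps: so much to allow for on a next step of the class.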